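Student: What has to change in the bonds to get from one side to the other of `C[Si](C)(C)/[CH:8]=[CH:3]/[CH2:6][O:5][C:9]#[N:4]>>C[Si](C)(C)[C@H:8]([CH:3]=[CH2:6])[N:4]=[C:9]=[O:5]`?

Tutor: N4-C8 has to be made, and O5-C6 has to be broken. The step drawn here, read from left to right, is a [3,3]-sigmatropic rearrangement of an allylic cyanate or thiocyanate to an isocyanate or isothiocyanate. Here the left side is an allylic cyanate. Its oxygen O5 links the methylene carbon C6 to the cyano carbon C9, and C9 is joined to N4 by a triple bond. C6 is bonded to C3, and C3 is joined to C8 by a double bond. C8 carries one hydrogen and the trimethylsilyl group. The right side is an allylic isocyanate, in which the new bond ties N4 to C8 and O5 is gone from C6. N4, C9 and O5 now make up the isocyanate group: C9-O5 rises to a double bond, and N4-C9, triple on the left, is drawn double on the right. In the carbon chain, C3-C8 drops to a single bond and C6-C3 rises to a double bond, with C6 as a methylene end. That vinyl group hangs on C8, which bears four different groups on the product side and is drawn as a stereocentre. At the transition state the reacting atoms form a ring of six atoms.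

The comparison is of electronic energies in the gas phase; reaction energies are differences between the reactant and the product, each at its lowest located minimum; one set of geometries, optimised at B3LYP-D3(BJ)/def2-SVP, serves both levels. At B3LYP-D3(BJ)/def2-SVP this step's reaction energy is -30.9 kcal/mol; at ωB97M-V/def2-TZVP it is -25.9 kcal/mol: a shift of +5.0 kcal/mol. Within the class, over 378 counted steps, the median shift is +5.6 kcal/mol, with eight of ten between +2.3 kcal/mol and +8.8 kcal/mol; among those counted, this step lies inside that span. With a further step of this class in hand, its reaction energy at B3LYP-D3(BJ)/def2-SVP plus 5.6 kcal/mol stands for the one at ωB97M-V/def2-TZVP, allowing 3.3 kcal/mol, that span's farthest reach from its median; that margin is on the change of level alone. Applied to this step, the rule turns -30.9 kcal/mol into -25.3 kcal/mol (plus 5.6 kcal/mol), where ωB97M-V/def2-TZVP gives -25.9 kcal/mol; the two values lie 0.6 kcal/mol apart, inside the margin.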